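Which groups sit on the reacting atoms of `FC(F)(F)[C:3]1=[C:5](C(F)(F)F)[C@@:8]2(c3ccncc3)O[C@@H:1]1[CH:7]=[CH:4]2`? A trifluoromethyl group stands on C3 and another on C5. C8 bears a pyridine ring, joined through the ring carbon opposite its nitrogen, and C1 bears a hydrogen. C4 is the neighbour of C8 and C7 is the neighbour of C1, and each of these two alkene carbons carries a hydrogen.

How is the whole step drawn? The drawing is `FC(F)(F)[C:3]1=[C:5](C(F)(F)F)[C@@:8]2(c3ccncc3)O[C@@H:1]1[CH:7]=[CH:4]2>>FC(F)(F)[C:3]#[C:5]C(F)(F)F.c1cc(-[c:8]2o[cH:1][cH:7][cH:4]2)ccn1`.

The step drawn here, read from left to right, is a retro-Diels-Alder loss of an alkyne from a 7-oxanorbornadiene to a furan.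

What is the skeleton of the reactant? Six carbons form a ring, in the order C1, C3, C5, C8, C4, C7, and one oxygen bridges C1 and C8. That ring holds two carbon-carbon double bonds, C3-C5 and C4-C7, one on each carbon path between the two bridgeheads.

What stands on the product side? There are two molecules. `FC(F)(F)[C:3]#[C:5]C(F)(F)F` is the alkyne, in which C3 and C5 each carry their trifluoromethyl group. `[cH:7]1[cH:1]o[c:8](-c2ccncc2)[cH:4]1` is the furan, a five-membered ring of the oxygen with C1, C7, C4 and C8, and its pyridine ring stands on C8, a ring carbon bonded to the oxygen.

Which bonds are gone, and which are new? Two bonds break: C8-C5 and C1-C3. No new connection between two atoms appears on the product side. C3-C5 is a double bond in the reactant and a triple bond in the alkyne. In the furan, drawn with alternating bonds, C8-C4 rises to a double bond, C7-C1 rises to a double bond, and C4-C7 drops to a single bond.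

Electronic energies in the gas phase are used throughout; each reaction energy is taken between the separate, relaxed molecules of the two sides; the geometries come from B3LYP-D3(BJ)/def2-SVP and stay the same at both levels.

This step's reaction energy reads 8.3 kcal/mol at B3LYP/def2-SVP and 19.3 kcal/mol at B3LYP-D3(BJ)/def2-SVP; the shift is +11.0 kcal/mol.

Within the class, over 242 counted steps, the shift has its median at +7.0 kcal/mol; +5.5 kcal/mol to +10.2 kcal/mol holds eight of ten; this step, one of those counted, lies over that span.

For a further step in this class, the reaction energy at B3LYP-D3(BJ)/def2-SVP is estimated as the one at B3LYP/def2-SVP plus 7.0 kcal/mol, usually to within 3.2 kcal/mol, as far as that span reaches from the median; such a margin covers the move from one level to the other and says nothing of the error left at the second.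

For this step the rule yields 8.3 kcal/mol plus 7.0 kcal/mol, that is 15.3 kcal/mol, against 19.3 kcal/mol at B3LYP-D3(BJ)/def2-SVP; 4.0 kcal/mol apart, outside the margin.

How often such an estimate holds was counted on some computed cases of the class; for further cases it may hold less often.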